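Question: how does the computed barrier for the addition of `[O:3]=[CH:5]C(F)(F)F` to `Cl[C:8]1=[CH:9]C[CH:7]=[CH:2]1` depend on the level at which the energy is evaluated?

Two bonds have to be made: C9-C5 forms between a ring carbon and the aldehyde carbon, and C7-O3 forms between a ring carbon and the aldehyde oxygen. No bond is broken outright. Within the chlorinated ring, C9-C8 drops to a single bond, C2-C7 drops to a single bond, and C8-C2 rises to a double bond. In the aldehyde, C5-O3 drops to a single bond. The labelled equation is `Cl[C:8]1=[CH:9]C[CH:7]=[CH:2]1.FC(F)(F)[CH:5]=[O:3]>>FC(F)(F)[C@@H:5]1[C@H:9]2C[C@H:7]([CH:2]=[C:8]2Cl)[O:3]1`. C8 carries the chlorine and C5 carries the trifluoromethyl group, and the product `FC(F)(F)[C@H:5]1[O:3][C@H:7]2[CH:2]=[C:8](Cl)[C@@H:9]1C2` is bicyclic, with O3 and C5 bridging C7 and C9. At the saddle point the reacting atoms form a ring of six atoms, and the approach is endo.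

The saddle point and the minima on both sides were optimised at one level only, and every other level enters as a single point on those structures. As for the conventions, the level is B3LYP-D3(BJ)/def2-SVP in the gas phase and the energies are given in electronic energy, unless something else is named; a barrier is counted from the separated molecules.

What does a change of level do to the barrier of this step? How high is the barrier at each level? The shifts come before the barriers, taken one level after another.

With the unmodified parent method and its own basis set, going from B3LYP-D3(BJ)/def2-SVP to B3LYP/6-31G(d)//B3LYP-D3(BJ)/def2-SVP, in electronic energy in the gas phase, raises the barrier, counted from the separated molecules, by 7.2 kcal/mol. With the basis set alone exchanged, going from B3LYP-D3(BJ)/def2-SVP to B3LYP-D3(BJ)/def2-TZVP//B3LYP-D3(BJ)/def2-SVP, in electronic energy in the gas phase, raises the barrier, counted from the separated molecules, by 5.0 kcal/mol. For the third level, going from B3LYP-D3(BJ)/def2-SVP to M06-2X/def2-TZVP//B3LYP-D3(BJ)/def2-SVP, in electronic energy in the gas phase, raises the barrier, counted from the separated molecules, by 5.3 kcal/mol. For the fourth, going from B3LYP-D3(BJ)/def2-SVP to ωB97X-D/def2-SVP//B3LYP-D3(BJ)/def2-SVP, in electronic energy in the gas phase, raises the barrier, counted from the separated molecules, by 3.4 kcal/mol.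

Now the barriers themselves, in the same order. The starting value is a barrier of 6.1 kcal/mol in electronic energy above the separated molecules at B3LYP-D3(BJ)/def2-SVP in the gas phase. The single point of the next level yields a barrier of 13.3 kcal/mol in electronic energy above the separated molecules at B3LYP/6-31G(d)//B3LYP-D3(BJ)/def2-SVP in the gas phase. Next comes a barrier of 11.1 kcal/mol in electronic energy above the separated molecules at B3LYP-D3(BJ)/def2-TZVP//B3LYP-D3(BJ)/def2-SVP in the gas phase. The third single point has a barrier of 11.5 kcal/mol in electronic energy above the separated molecules at M06-2X/def2-TZVP//B3LYP-D3(BJ)/def2-SVP in the gas phase. The remaining level puts the saddle point at a barrier of 9.5 kcal/mol in electronic energy above the separated molecules at ωB97X-D/def2-SVP//B3LYP-D3(BJ)/def2-SVP in the gas phase.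

How much energy separates the two sides of the equation? At the level of the geometries the calculation finds a reaction energy of -18.9 kcal/mol in electronic energy between the separate, relaxed molecules of the two sides at B3LYP-D3(BJ)/def2-SVP in the gas phase. Then there is a reaction energy of -12.1 kcal/mol in electronic energy between the separate, relaxed molecules of the two sides at B3LYP/6-31G(d)//B3LYP-D3(BJ)/def2-SVP in the gas phase. The next entry is a reaction energy of -11.1 kcal/mol in electronic energy between the separate, relaxed molecules of the two sides at B3LYP-D3(BJ)/def2-TZVP//B3LYP-D3(BJ)/def2-SVP in the gas phase. After it stands a reaction energy of -19.4 kcal/mol in electronic energy between the separate, relaxed molecules of the two sides at M06-2X/def2-TZVP//B3LYP-D3(BJ)/def2-SVP in the gas phase. The series closes with a reaction energy of -23.2 kcal/mol in electronic energy between the separate, relaxed molecules of the two sides at ωB97X-D/def2-SVP//B3LYP-D3(BJ)/def2-SVP in the gas phase.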